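`[H]/N=[C:2](/N)[N+:6](=C)/[C:3]([O-])=[CH:9]/C`

The forecaster thought at once of a shift: the amidine carbon C2 would leave the positively charged N6 and land on C9. I start from the same drawing. The reactant is `[H]/N=[C:2](/N)[N+:6](=C)/[C:3]([O-])=[CH:9]/C`. N6 carries a formal positive charge and a methylene group. The oxygen on C3 carries the formal negative charge. C3 is doubly bonded to C9, and C9 bears a methyl group. C2 hangs on N6 and holds two nitrogens of its own.

The product is `[H]/N=[C:2](/N)[CH:9](C)[C:3](=O)[N:6]=C`. The formal charges are gone. C9-C2 forms. C2-N6 breaks. C9-C3 drops to a single bond, and C3 becomes a carbonyl carbon. The reacting atoms C2, N6, C3 and C9 make a ring of four at the saddle point.

Now the forecaster's reasoning. It reasoned that the two nitrogens on C2 would steady a cation-like migrating fragment as it departs. It pictured the rest of the molecule as an anion-like unit, which it mistakenly thought would spread its charge over N6, C3, the oxygen and C9; in such an enolate, resonance shares the charge only between the oxygen and C9. The forecaster pictured C2 sliding across that unit, and it expected both partial bonds to be long at the top. The forecaster thought that stretching a whole carbon-nitrogen single bond should cost energy before C9 could come within reach. It also reasoned that the relief of charge and the new carbonyl should push the step along. From this it guessed a transition state that would be central, a length for each of the two partial bonds, and a barrier that should be passable.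

I turn to the calculation. On the course of the step, the path runs in one stage. For geometry I commit to the two ends. The calculation gives C2-N6 measuring 1.46 Å at the reactant end of the path. It gives C9-C2 measuring 1.54 Å at the product end of the path. Between these ends stands the saddle point, where the calculation gives 2.27 Å for C9-C2 and 1.85 Å for C2-N6 at the transition state.

How far have the bonds gone there? A convention comes in here: by bond order is meant the Wiberg bond order in the IAO basis, by charge the IAO charge, at B3LYP-D3(BJ)/def2-SVP. The calculation gives a bond order of 0.30 for C9-C2 at the transition state and a bond order of 0.45 for C2-N6. In terms of progress, the two forming and breaking bonds have made 41% of their change in bond order on average. The calculation also gives a synchronicity of 0.76 at the transition state.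

What of the ionic look of the passage? I check the charges. On the nitrogen the calculation gives -0.06 e on N6 at the reactant end of the path and -0.19 e on N6 at the transition state. On the migrating carbon it gives 0.34 e on C2 at the reactant end of the path and 0.33 e on C2 at the transition state.

Now energy. The convention is this: the level is ωB97M-V/def2-TZVP//B3LYP-D3(BJ)/def2-SVP in the gas phase and the energies are given in electronic energy, unless something else is named; a barrier is counted from the minimum at the reactant end of the path. The calculation gives a 38.1 kcal/mol barrier in electronic energy above the minimum at the reactant end of the path at ωB97M-V/def2-TZVP//B3LYP-D3(BJ)/def2-SVP in the gas phase. For the whole step it gives a reaction energy of -36.8 kcal/mol in electronic energy between the minima at the two ends of the path at ωB97M-V/def2-TZVP//B3LYP-D3(BJ)/def2-SVP in the gas phase.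

I go through the items one at a time. On the position of the saddle point: the blind forecast that the transition state would be central holds: the transition state is central. On the new bond: the blind forecast of 2.30 Å for C9-C2 at the transition state came out 0.03 Å too long, which counts as a hit. On the bond that is given up: the forecast of 2.15 Å for C2-N6 came out 0.30 Å too long. On the height: the blind forecast of 28.0 kcal/mol for the barrier in electronic energy above the minimum at the reactant end of the path at ωB97M-V/def2-TZVP//B3LYP-D3(BJ)/def2-SVP in the gas phase came out 10.1 kcal/mol too low.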